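A: Start from the drawing, `O=[C-:7]/[CH:2]=[CH:8]\[N+:9](=[CH2:1])[CH3:6]`. N9 carries the formal positive charge and three carbon neighbours: the methylene C1 by a double bond, the methyl C6, and the alkene carbon C8. At the other end of the chain sits C7, with the formal negative charge, an oxygen on one side and C2 on the other.

B: And the alkene between C2 and C8 is drawn cis, which puts N9 and C7 on the same side of it. What does the product look like?

A: The product is `O=[C:7](/[CH:2]=[CH:8]\[N:9]=[CH2:1])[CH3:6]`. The methyl carbon has moved. C6-N9 breaks and C6-C7 forms. Both formal charges are gone, N9 keeps its double bond to C1, and C7 is now the carbonyl carbon of a methyl ketone.

B: Count the ring for me.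

A: C6, N9, C8, C2, C7: the reacting atoms form a ring of five atoms at the transition state.

B: Then the open questions. Where on the path does the transition state lie? Do the two bonds at C6 change in step, or one after the other? And how high is the climb?

A: Two conventions before any number. For energies, barriers are counted from the minimum at the reactant end of the path; unless something else is named they are given in electronic energy, in the gas phase, at B3LYP-D3(BJ)/def2-SVP. For the bonds, the charges are IAO charges and the bond orders are of Wiberg's kind, in the IAO basis.

B: Good. Take a point near the reactant end and look at C6 between its two partners.

A: In the calculation, 4% into the stretch of the path in which the bonds change, the electronic energy at B3LYP-D3(BJ)/def2-SVP in the gas phase stands at 17.5 kcal/mol above the minimum at the reactant end of the path; C6-C7 is 2.65 Å long (bond order 0.03), C6-N9 is 1.70 Å long (0.86).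

B: Next I want the top of the path, and what C6 holds on to there.

A: The transition state comes at 39% of the stretch of the path in which the bonds change. At that point, 39% into the stretch of the path in which the bonds change, the electronic energy at B3LYP-D3(BJ)/def2-SVP in the gas phase stands at 36.8 kcal/mol above the minimum at the reactant end of the path; C6-C7 is 2.41 Å long (bond order 0.23), C6-N9 is 2.08 Å long (0.41).

B: Which of the two bonds has come further there?

A: C6-N9 is further along than C6-C7 at the transition state.

B: And the height itself?

A: The path's own value is a barrier in electronic energy above the minimum at the reactant end of the path at B3LYP-D3(BJ)/def2-SVP in the gas phase that comes to 36.8 kcal/mol. A single-point energy on the same geometries yields a barrier in electronic energy above the minimum at the reactant end of the path at ωB97M-V/def2-TZVP//B3LYP-D3(BJ)/def2-SVP in the gas phase that comes to 41.6 kcal/mol.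

B: Now go past the top. The thing to watch is the methyl carbon on its way to the acyl carbon, and what remains of its tie to nitrogen.

A: On the product side, 76% into the stretch of the path in which the bonds change, the electronic energy at B3LYP-D3(BJ)/def2-SVP in the gas phase stands at 11.8 kcal/mol above the minimum at the reactant end of the path; C6-C7 is 2.00 Å long (bond order 0.74), C6-N9 is 2.35 Å long (0.06).

B: Is there any pause on the way, a second stage?

A: The computed profile says that along the path the bonds change in one stage.

B: Then the last question, the sequence of the two bonds at C6 over the whole path.

A: As for the sequence, along the path C6-C7 lags behind C6-N9.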